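Here is the step, and I walk it from the pyridine end: `[Au+:2]<-1(<-[P:5](C)(C(C)(C)C)C(C)(C)C)<-[C:1](C)#[C:3]1c1cccc([C@H]2SCCC(=O)N2NC(c2ccncc2)=O)c1[OH:4]>>[Au:2]([c:3]1c2cccc([C@H]3SCCC(N3NC(c3ccncc3)=O)=O)c2[oH+:4][c:1]1C)<-[P:5](C(C)(C)C)(C(C)(C)C)C`. A neural network potential named OrbMol v2 yielded both energies and geometries. I start at the pyridine ring. A carbonyl ties it to an amide nitrogen, and that nitrogen bonds to a nitrogen of the thiazinone ring. That ring holds a sulfur and a ring carbonyl. Its carbon between sulfur and nitrogen bonds to a benzene ring. The next ring carbon carries hydroxyl O4, and the carbon after that carries C3. C3 is triple-bonded to C1, and C1 carries a methyl group. Then I reach the metal. Arrows mark atoms through which ligands lend electrons to the metal, and neighbouring carbons with arrows are held side-on as one unit. At the start Au2 carries di-tert-butylmethylphosphine. The whole is a cation with one charge, computed without a counterion. As drawn, C1-O4 forms, and Au2-C1 breaks. The step is the closure of a five-membered ring by a neighbouring heteroatom on a gold-bound alkyne. In the end form, O4 keeps its hydrogen and sits in a new furan ring, and gold sits on C3.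

The forecaster saw the structures, the type of step, the method and a remark on the start, but no number. The forecaster pictured gold holding the alkyne side-on, with the phosphine keeping the metal linear and its tert-butyl groups sliding it toward C3. It reasoned that this slip put positive charge on C1, where the methyl group helped carry it, and it judged attack there favoured despite a strained closure. The neutral phenol oxygen seemed a weak nucleophile with nothing nearby to take its proton, and a possible hydrogen bond from the neighbouring substituent might have to be broken or reoriented first. The product gained a strong carbon-gold sigma bond and a new furan ring, yet it placed charge on a poor oxonium centre and lost the alkyne complex's stabilisation. With no base present, the forecaster judged the step moderately uphill, and that pointed to a fairly late saddle point with gold sliding onto C3.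

Now I turn to the calculation. OrbMol v2 imitates ωB97M-V/def2-TZVPD; a small network trained at that level on like steps corrected its electronic energies. I take the energies first. The zero is the starting form, in gas-phase electronic energy. I find a climb of 13.8 kcal/mol to the saddle point. A single starting conformer underlies the barrier. For the barrier the forecast was 17.0 kcal/mol, 3.2 kcal/mol too high. The step ends 10.9 kcal/mol above its start. For the end minus the start the guess was 6.0 kcal/mol, 4.9 kcal/mol too low. That leaves a return barrier of 2.9 kcal/mol. In one direction, forward or back, the barrier is near the method's error.

Now I read the geometry. At the transition state C1-O4 is 1.82 Å, in the product form 1.50 Å. For C1-O4 in the transition structure the guess came to 1.90 Å, 0.08 Å too long. Au2-C1 is 2.91 Å at the transition state, against 2.28 Å in the reactant form and 3.02 Å in the product form. The guess for Au2-C1 at the transition state, 2.70 Å, ended up 0.21 Å too short. I stay with the metal. Au2-C3 reads 2.09 Å at the transition state, against 2.25 Å in the reactant form and 2.07 Å in the product form. C3-C1 is 1.29 Å at the saddle point, against 1.23 Å in the reactant form and 1.33 Å in the product form. In the reactant form the angle Au2-C3-C1 is 76°, at the saddle point 117°, in the product form 124°. At the transition state the angle P5-Au2-C3 is 177°, in the product form 176°.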